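`C[C:5]#[N+:7][CH2-:4].C[C:2](C1CCC1)=[CH2:9]>>C[C:5]1=[N:7][CH2:4][C@@:2](C)(C2CCC2)[CH2:9]1`

`C[C:5]#[N+:7][CH2-:4].C[C:2](CC#N)=[CH2:9]>>C[C:5]1=[N:7][CH2:4][C@@:2](C)(CC#N)[CH2:9]1`

Taken from left to right as drawn, each of the two reactions is a 1,3-dipolar cycloaddition of a nitrile ylide to an alkene.

Same in both the cyclobutyl member and the cyanomethyl member: the left-hand side has the nitrile ylide `[CH2-:4][N+:7]#[C:5]C`, with a methyl group on C5, then N7, then the methylene end C4. C4 carries the formal minus charge and N7 the plus. Its partner is an alkene with a C9-C2 double bond: C9 is a terminal methylene, and C2 holds a methyl group and the one group that varies. The right-hand side is one neutral molecule with a five-membered ring, running C5, N7, C4, C2, C9 and back to C5.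

New on the right are the bonds C5-C9 and C4-C2. C9-C2 drops to a single bond, and the carbon-nitrogen triple bond of the ylide is drawn as a double bond in the ring. No two atoms bonded on the left are disconnected on the right.

The changed group is a cyclobutyl ring in the cyclobutyl member and a cyanomethyl group, a methylene carrying a cyano group, in the cyanomethyl member. On both sides of each reaction it sits directly on C2, an atom that takes a new bond. On the right, C2 is a ring atom with four carbon neighbours. In the cyanomethyl member, the cyano group stands one carbon away from C2.

At neither level is a structure relaxed again: reactants and products stand as optimised at B3LYP-D3(BJ)/def2-SVP; for both members the reaction energy is taken between the separate, relaxed molecules of the two sides, right-hand side less left-hand side; reaction energies are ranked with their signs, the more negative being the lower, and not ranked at 1.0 kcal/mol or less apart; neither the kind of energy nor the medium changes: each number is an electronic reaction energy in the gas phase.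

The reaction energies at B3LYP-D3(BJ)/def2-SVP are -70.3 kcal/mol (the cyclobutyl member) and -71.8 kcal/mol (the cyanomethyl member); the cyanomethyl member's reaction energy is the lower of the two, by 1.5 kcal/mol.

The cyclobutyl member's reaction energy at B3LYP-D3(BJ)/def2-TZVP amounts to -65.0 kcal/mol, the cyanomethyl member's to -67.0 kcal/mol; the two differ by 2.0 kcal/mol, with the cyanomethyl member the lower.

The difference, the cyanomethyl member's reaction energy less the cyclobutyl member's, is itself a reaction energy: that of a formal exchange, the cyanomethyl member's reaction run forwards and the cyclobutyl member's run backwards.

Between B3LYP-D3(BJ)/def2-SVP and B3LYP-D3(BJ)/def2-TZVP the shifts in reaction energy are +5.3 kcal/mol for the cyclobutyl member, +4.8 kcal/mol for the cyanomethyl member; the difference was -1.5 kcal/mol and becomes -2.0 kcal/mol: a change of 0.5 kcal/mol.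

For this class the count runs over 328 pairs, which draw on 315 reactions: one reaction energy shifts by 5.0 kcal/mol and a pair's difference by 0.5 kcal/mol (median sizes); in eight pairs out of ten the difference changes by 1.1 kcal/mol at most; ranking is possible at B3LYP-D3(BJ)/def2-SVP for 225 pairs: at B3LYP-D3(BJ)/def2-TZVP the ranking comes out the same in 195, opposite in none, too close to call in 30; this pair was itself counted for the class.

If a pair is a new one of this class, the difference at B3LYP-D3(BJ)/def2-SVP is kept as the estimate at B3LYP-D3(BJ)/def2-TZVP, with 1.1 kcal/mol either way covering eight cases out of ten; the lower member stays the lower in 195 of 225 pairs that can be ranked; for a single reaction energy the median shift is 5.0 kcal/mol: at least twice a difference's 0.5 kcal/mol; the 1.1 kcal/mol reflects how the differences scatter, not how accurate either level is.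

Carried over unchanged, this pair's difference would be off by 0.5 kcal/mol, within the 1.1 kcal/mol allowed; and the cyanomethyl member keeps the lower reaction energy from B3LYP-D3(BJ)/def2-SVP to B3LYP-D3(BJ)/def2-TZVP.

How often such an estimate holds was counted on some computed cases of the class; for further cases it may hold less often.

With the geometries unchanged, a better level, ωB97M-V/def2-TZVP, gives reaction energies of -77.2 kcal/mol for the cyclobutyl member and -78.8 kcal/mol for the cyanomethyl member.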